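The forecaster could see the two drawn structures, the list of bonds that change, and the level and medium at which the step was to be treated; it could see no energy, no length and no bond order from the calculation. The reactant `CCC[C@@H:3]1[CH:4]=[CH:1][CH:6]=[CH:8]1` is a five-membered carbon ring with two double bonds, as drawn C4-C1 and C6-C8, and one saturated ring carbon, C3, which carries both the propyl chain and the hydrogen H3. In the product `CCC[C:3]1=[CH:4][CH:1]=[CH:6][CH2:8]1` the same hydrogen stands on C8, the ring neighbour of C3 on the other side from C4. Reading the two drawings against each other gives the whole bookkeeping. H3-C3 breaks. H3-C8 forms. C3-C4 rises to a double bond, and so does C1-C6. C4-C1 drops to a single bond, and C6-C8 likewise. The propyl chain keeps its place on C3, which ends as a carbon of a double bond, while C8 becomes the saturated ring member.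

From these structures the forecaster reasoned that the hydrogen would pass across the diene in a sigmatropic shift. It reasoned that the ring keeps C3 and C8 close to each other, so that bringing H3 into a bridging position between them should cost less than in an open chain. The forecaster pictured a saddle point with H3 roughly midway between its two carbons, and it thought that the five ring carbons would become almost equivalent there. The forecaster argued that the shift in the unsubstituted ring should be symmetric by nature, and that the propyl group would disturb this only slightly. The transition state was therefore expected to be central. For the two bonds to hydrogen the forecaster expected both to be clearly stretched, with the forming one guessed a shade longer than the breaking one. For the barrier the forecaster assumed the moderate size that it thought usual for shifts of this kind in such rings, and it expected the alkyl group to take only a margin off that value.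

The geometry comes before the energy. The starting point of the migrating hydrogen is H3-C3 at 1.11 Å at the reactant end of the path. At the optimised saddle point the calculation finds H3-C3 at 1.31 Å at the transition state. On this breaking bond, the forecast of 1.40 Å for H3-C3 came out 0.09 Å too long, which counts as a hit. The other contact of the hydrogen is H3-C8 at 1.32 Å. The forecast of 1.44 Å for H3-C8 came out 0.12 Å too long, which counts as a hit. Once the hydrogen has arrived, the new bond stands as H3-C8 at 1.11 Å at the product end of the path.

How far the electrons have moved is a question for bond orders, and here charges are IAO charges and bond orders are Wiberg bond orders in the IAO basis. The hydrogen is shared as H3-C3 with a bond order of 0.44 at the transition state and H3-C8 with a bond order of 0.44. Around the ring, one pair of carbon-carbon bonds appears as C4-C1 with a bond order of 1.46 and C6-C8 with a bond order of 1.37. The other pair appears as C3-C4 with a bond order of 1.34 and C1-C6 with a bond order of 1.45. Expressed as progress, the two forming and breaking bonds have made 49% of their change in bond order on average. Where the saddle point lies along the path is then settled: the blind forecast that the transition state would be central holds: the saddle point is central.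

What remains is the height of the climb. For the energies, the level is B3LYP-D3(BJ)/def2-SVP in the gas phase and the energies are given in free energy (low modes after Grimme, 1 atm), unless something else is named; a barrier is counted from the minimum at the reactant end of the path. The shift of H3 from C3 to C8 has a barrier of 22.1 kcal/mol in free energy (low modes after Grimme, 1 atm) above the minimum at the reactant end of the path at B3LYP-D3(BJ)/def2-SVP in the gas phase. Against this number, the blind forecast of 25.0 kcal/mol for the barrier in free energy (low modes after Grimme, 1 atm) above the minimum at the reactant end of the path at B3LYP-D3(BJ)/def2-SVP in the gas phase came out 2.9 kcal/mol too high.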